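Which bonds have to be made and broken, atom by atom, when these two molecules react: `COC(=O)[N-:7]/[N+:2](C)=[N:5]/C.FC(F)[C:8]#[CH:1]>>COC(=O)[N:7]1[N:2](C)[N:5](C)[CH:1]=[C:8]1C(F)F`?

As drawn, from left to right, this step is a 1,3-dipolar cycloaddition of an azimine to an alkyne.

Two bonds have to be made, N5-C1 and N7-C8, and the drawing shows none broken outright. The azimine is a chain of three nitrogens, N7, N2 and N5. N7 carries the formal negative charge and a methoxycarbonyl group. N2, the middle atom, carries the formal positive charge and a methyl group. N5, at the other end of the chain, carries a methyl group and is double-bonded to N2. The alkyne has a hydrogen on C1 and a difluoromethyl group on C8. In the product, N5-N2 drops to a single bond, and C1-C8, triple in the alkyne, is drawn as a double bond. The formal charges on N2 and N7 are gone from the drawing of the product, where each of the three nitrogens has three single bonds. N7, N2, N5, C1 and C8 make up its ring of five atoms.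

A barrier is counted from the separated molecules; the barriers told here are electronic energies, all at B3LYP-D3(BJ)/def2-SVP; a solvent model enters by single points alone, on the geometries optimised in the gas phase.

This step has a barrier of 5.0 kcal/mol in a conductor-like polarizable continuum model of acetonitrile and one of 4.2 kcal/mol in the SMD (solvation model based on density) continuum model of acetonitrile: a change of -0.8 kcal/mol.

With 418 steps of this class counted, the median shift of the barrier is -1.0 kcal/mol; eight of ten lie between -1.5 kcal/mol and -0.5 kcal/mol; this step belongs to those counted and lies within that span.

Should a further step of the class come up, the estimate of the barrier in the SMD model of acetonitrile is the value in the conductor-like model of acetonitrile less 1.0 kcal/mol; the margin that goes with the estimate is 0.5 kcal/mol, the farthest that the span runs from its median; the margin is as wide as the shift scatters in the class and says nothing of a model's accuracy.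

With this step's own numbers the rule reads 5.0 kcal/mol less 1.0 kcal/mol, or 4.0 kcal/mol, while the SMD model of acetonitrile gives 4.2 kcal/mol; the two lie 0.2 kcal/mol apart, inside the margin; without the 1.0 kcal/mol of the rule the gap is 0.8 kcal/mol.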